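`CCC(=O)[C:7]1=[CH:6][O:5][C:3]1(C)C>>CCC(=O)[C:7]([CH:6]=[O:5])=[C:3](C)C`

`C[C:3]1(C)[O:5][CH:6]=[C:7]1c1ccc(F)cc1>>C[C:3](C)=[C:7](c1ccc(F)cc1)[CH:6]=[O:5]`

One class holds both reactions shown: taken from left to right as drawn, either one is a four-electron ring opening of a 2H-oxete.

One group separates the two reactions: the propanoyl member has a propanoyl group on C7, and the 4-fluorophenyl member has a 4-fluorophenyl ring there. On the left-hand side of each stands a four-membered ring of one oxygen and three carbons, with two methyl groups on one ring carbon. Its atoms run O5, C6, C7, C3 and back to O5; C3 bears the methyl groups, C6 bears a hydrogen, and C6-C7 is the double bond. On the right-hand side of each stands an open chain: C6 is an aldehyde carbon, and C3 is doubly bonded to C7. In both members the O5-C3 bond breaks. O5-C6 rises to a double bond, C7-C3 rises to a double bond, and C6-C7 drops to a single bond. The changed group sits directly on C7, an atom whose bonds change, on both sides: on a ring carbon at the left, and on the carbon between the aldehyde carbon and C3 at the right. In the propanoyl member C7 is bound to the carbonyl carbon of the group, with its ethyl end further off. In the 4-fluorophenyl member C7 is bound to a carbon of the benzene ring, with the fluorine on the ring carbon opposite.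

For both members the reaction energy is taken between the reactant and the product, each at its lowest located minimum, right-hand side less left-hand side; a difference of 1.0 kcal/mol or less is too close to call; above that, the lower reaction energy is the more negative or less positive one; gas phase and electronic energy are common to the four reaction energies; at neither level is a structure relaxed again: reactants and products stand as optimised at B3LYP-D3(BJ)/def2-SVP.

Taken at M06-2X/def2-TZVP, the reaction energy is -13.4 kcal/mol in the propanoyl member's case and -16.6 kcal/mol in the 4-fluorophenyl member's; the difference comes to 3.2 kcal/mol, and the lower value belongs to the 4-fluorophenyl member.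

At ωB97M-V/def2-TZVP, -12.9 kcal/mol is computed as the reaction energy of the propanoyl member, -16.8 kcal/mol as that of the 4-fluorophenyl member; the two differ by 3.9 kcal/mol, with the 4-fluorophenyl member the lower.

The 4-fluorophenyl member's reaction energy less the propanoyl member's equals the energy of an exchange on paper, in which the 4-fluorophenyl member's reaction runs forwards and the propanoyl member's backwards.

The shifts from M06-2X/def2-TZVP to ωB97M-V/def2-TZVP are +0.5 kcal/mol (the propanoyl member) and -0.2 kcal/mol (the 4-fluorophenyl member); that takes the difference from -3.2 kcal/mol to -3.9 kcal/mol: a change of 0.7 kcal/mol.

For 368 pairs from 264 reactions of the class, a reaction energy shifts by 0.3 kcal/mol in the median, a difference by 0.4 kcal/mol (sizes only); eight in ten differences change by 0.8 kcal/mol at most; of 296 pairs with a lower member at M06-2X/def2-TZVP, that member is still the lower at ωB97M-V/def2-TZVP in 280, the other one in none, and the call is too close in 16; this pair was itself counted.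

If a further pair from the class is to be judged, take the difference at ωB97M-V/def2-TZVP to be its value at M06-2X/def2-TZVP: within 0.8 kcal/mol of that value eight times out of ten; in 280 of the 296 ranked pairs the lower member stays the same; in this class one reaction energy alone shifts no more than a difference changes: 0.3 kcal/mol against 0.4 kcal/mol in the median; whether either level is right in itself, these counts do not say.

In this pair the difference changes by 0.7 kcal/mol, within the rule's 0.8 kcal/mol; the 4-fluorophenyl member stays the lower member, at M06-2X/def2-TZVP and at ωB97M-V/def2-TZVP.

How often such an estimate holds was counted on some computed cases of the class; for further cases it may hold less often.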